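In `C[C:8]#[N+:6][CH2-:5].C[C:9](CC#N)=[CH2:2]>>C[C:8]1=[N:6][CH2:5][C@@:9](C)(CC#N)[CH2:2]1` I have to make two bonds, C8-C2 and C5-C9. C2-C9 drops to a single bond and N6-C8 from a triple to a double bond in the same step. The reagent `[CH2-:5][N+:6]#[C:8]C` brings C5, the methylene end on N6, and C8, the carbon that carries the methyl group. The alkene brings C2 and C9. The product `CC1=NC[C@@](C)(CC#N)C1` holds a five-membered ring.

Now the one change. C9 carries a methyl group and a second group. In one member that second group is cyanomethyl, as in `[CH2:2]=[C:9](C)CC#N`. In the other it is cyclobutyl, as in `[CH2:2]=[C:9](C)C1CCC1`. The reagent stays as it is. The change sits directly on C9, an atom that gains a bond, and C2 stands next to it.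

I have three questions. How high is the barrier in each member? Does C5-C9, the new bond at the changed carbon, stand anywhere different from C8-C2 at the transition state? Where does each step end?

Barrier first. The level is ωB97M-V/def2-TZVP//B3LYP-D3(BJ)/def2-SVP in the gas phase, the energies are given in electronic energy and a barrier is counted from the separated molecules, unless something else is named. For the change of group, going from the cyanomethyl member to the cyclobutyl member raises the barrier in electronic energy above the separated molecules at ωB97M-V/def2-TZVP//B3LYP-D3(BJ)/def2-SVP in the gas phase by 3.0 kcal/mol, from 6.4 kcal/mol to 9.4 kcal/mol.

Now I look at each transition state, beginning at the changed carbon. The charges are IAO charges and the bond orders are of Wiberg's kind, in the IAO basis, at B3LYP-D3(BJ)/def2-SVP. I set C5-C9 against C8-C2 in the cyanomethyl member: C8-C2 and C5-C9 are about equally far along at the transition state of the cyanomethyl member. I put that question to the cyclobutyl member too: C8-C2 and C5-C9 are about equally far along at the transition state of the cyclobutyl member. Where on the path do these structures stand? The transition state is early in both members.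

I line up the remaining atoms next. The two members are about the same in the mean share of their change in bond order that the two forming bonds have made, the charge on C5, the charge on C2, the charge on C9 and the synchronicity, all at the transition state. That leaves the other end of the new C8-C2 bond. The calculation has C8 with a charge of 0.08 e at the transition state of the cyanomethyl member, beside C8 with a charge of 0.06 e at the transition state of the cyclobutyl member.

Now the end of each step. The reaction energy in electronic energy between the separate, relaxed molecules of the two sides at ωB97M-V/def2-TZVP//B3LYP-D3(BJ)/def2-SVP in the gas phase for the cyclobutyl member, -77.2 kcal/mol, is higher than that for the cyanomethyl member, -78.8 kcal/mol.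

I go back to the barrier one last time. The barrier in electronic energy above the separated molecules at B3LYP-D3(BJ)/def2-SVP in the gas phase for the cyclobutyl member, 6.1 kcal/mol, is higher than that for the cyanomethyl member, 3.2 kcal/mol.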